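`C[C:1]#[N+:2][S-:5].CN(c1ccccc1)[C:4]#[N:6]`

Two bonds have to be made: C1-N6 and S5-C4. I check for a bond drawn as breaking and find none. I write the step down as drawn: `C[C:1]#[N+:2][S-:5].CN(c1ccccc1)[C:4]#[N:6]>>CN(c1ccccc1)[c:4]1[s:5][n:2][c:1](C)[n:6]1`. As drawn, from left to right, this step is a 1,3-dipolar cycloaddition of a nitrile sulfide to a nitrile.

I take the left partner, `C[C:1]#[N+:2][S-:5]`. It is a chain of four heavy atoms: the methyl carbon, C1, N2, S5. C1 and N2 share a triple bond. N2 carries the formal plus charge and S5 the formal minus charge. So the two ends of the reacting unit are C1 and S5, with N2 between them.

Now the right partner, `CN([C:4]#[N:6])c1ccccc1`. C4 and N6 form the cyano group. C4 is bonded to another nitrogen, and that nitrogen bears a methyl group and a phenyl group. N6 is the terminal atom and has no other substituent.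

Next I match ends. C1 has to find N6. S5 has to find C4. I read the product, `C[c:1]1[n:2][s:5][c:4](N(C)c2ccccc2)[n:6]1`. Its ring has five atoms. That ring holds two carbons, two nitrogens and a sulfur. I walk round it by label: C1, N2, S5, C4, N6, back to C1. The methyl group stays on C1. The other nitrogen stays on C4. Nothing leaves, and both partners end up in one molecule.

That is all the structures give me. The rest I ask of the calculation. I fix my terms now. The level is B3LYP-D3(BJ)/def2-SVP in the gas phase and the energies are given in electronic energy, unless something else is named; a barrier is counted from the complex of the two partners. The bond orders are of Wiberg's kind, in the IAO basis.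

I look at the gaps between C1 and N6 and between S5 and C4. 3% into the stretch of the path in which the bonds change, the electronic energy at B3LYP-D3(BJ)/def2-SVP in the gas phase stands at 10.8 kcal/mol above the complex of the two partners; C1-N6 is 2.44 Å long (bond order 0.06), S5-C4 is 2.99 Å long (0.07).

Where does the transition state lie? The transition state comes at 27% of the stretch of the path in which the bonds change.

How high does it stand? The calculation gives a barrier of 14.9 kcal/mol in electronic energy above the complex of the two partners at B3LYP-D3(BJ)/def2-SVP in the gas phase. Beside it I set a barrier of 16.9 kcal/mol in electronic energy above the complex of the two partners at ωB97M-V/def2-TZVP//B3LYP-D3(BJ)/def2-SVP in the gas phase.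

How far have the two forming bonds moved at that transition state? The two forming bonds have made 21% of their change in bond order at the transition state, on average: by that measure (under 40% early, over 60% late) it is early; where it lies on the way, in per cent of the stretch, is another measure. The path has a single stage.

I turn to the same pairs, C1 with N6 and S5 with C4. 98% into the stretch of the path in which the bonds change, the electronic energy at B3LYP-D3(BJ)/def2-SVP in the gas phase stands at 35.3 kcal/mol below the complex of the two partners; C1-N6 is 1.39 Å long (bond order 1.20), S5-C4 is 1.91 Å long (1.00). At 98% of that stretch the path is not yet at its end: the energy there lies 9.1 kcal/mol above the minimum at the product end of the path. The calculation finds a reaction energy in electronic energy between the minima at the two ends of the path at B3LYP-D3(BJ)/def2-SVP in the gas phase that comes to -44.4 kcal/mol.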